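Let us draw what we have: `[CH3:7][OH:3].C[C:4](c1ccoc1)=[O:6]>>[CH2:7]=[O:3].C[C@@H:4](c1ccoc1)[OH:6]`. On C4 sit a methyl group and the 3-furyl ring, and O6 is the carbonyl oxygen attached to that same carbon. In the partner ketone, `C[C:4](=[O:6])c1c(F)c(F)c(F)c(F)c1F`, the ring on C4 is pentafluorophenyl, and the alcohol `CO` stays the same. The one change we have made sits directly on an atom that gains a bond.

Now we follow the hydrogens. H7 moves from C7 to C4, and H3 moves from O3 to O6. Two bonds form, H7-C4 and H3-O6, and two break, H7-C7 and O3-H3. On the product side, C7-O3 rises to a double bond and C4-O6 drops to a single bond.

What might the change on C4 do? The forecaster reasoned that any group making C4 a better hydride acceptor should lower the barrier. The forecaster thought the electron-rich 3-furyl ring would donate into the carbonyl and stabilize the ketone. The forecaster expected the five fluorines to pull electron density from the ring and make C4 more electrophilic. It expected the two ortho fluorines to twist the ring out of the carbonyl plane and leave the ketone less conjugation to lose. The forecaster concluded that the pentafluorophenyl member would have the lower barrier and guessed a size for the gap.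

The level is ωB97M-V/def2-TZVP//B3LYP-D3(BJ)/def2-SVP in the gas phase and the energies are given in electronic energy, unless something else is named; a barrier is counted from the separated molecules. On the direction, the blind forecast that the pentafluorophenyl member would have the lower barrier holds: the barrier in electronic energy above the separated molecules at ωB97M-V/def2-TZVP//B3LYP-D3(BJ)/def2-SVP in the gas phase for the pentafluorophenyl member, 32.2 kcal/mol, is lower than that for the 3-furyl member, 34.6 kcal/mol. The blind forecast of 4.0 kcal/mol for the gap by which the pentafluorophenyl member would lie below the other, both barriers taken in electronic energy above the separated molecules at ωB97M-V/def2-TZVP//B3LYP-D3(BJ)/def2-SVP in the gas phase, came out 1.6 kcal/mol too large, which counts as a hit. Setting the two members side by side, the barrier in electronic energy above the separated molecules at ωB97M-V/def2-TZVP//B3LYP-D3(BJ)/def2-SVP in the gas phase of the 3-furyl member lies 2.4 kcal/mol above that of the pentafluorophenyl member.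

We turn now to the two transition states and take the bonds one at a time. Bond orders are Wiberg bond orders in the IAO basis, at B3LYP-D3(BJ)/def2-SVP. Our change stands on C4. The bond to ask about next is H7-C4, and with it H7-C7, the other bond of the same hydrogen. The two members are about the same in the mean share of their change in bond order that the four forming and breaking bonds have made, the share of its change in bond order that H7-C4 has made, the share of its change in bond order that H7-C7 has made and the synchronicity, all at the transition state. Looking inside each member, H7-C7 and H7-C4 are about equally far along at the transition state of the 3-furyl member, and H7-C7 and H7-C4 are about equally far along at the transition state of the pentafluorophenyl member.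

Then we come to H3, the hydrogen travelling between the two oxygens. Taking the bond to O6, the share of its change in bond order that H3-O6 has made at the transition state of the pentafluorophenyl member, 54%, is smaller than that at the transition state of the 3-furyl member, 61%. On the bond to O3, the share of its change in bond order that O3-H3 has made at the transition state of the pentafluorophenyl member, 54%, is smaller than that at the transition state of the 3-furyl member, 60%. Within the 3-furyl member, H3-O6 and O3-H3 are about equally far along at the transition state of the 3-furyl member. Turning to the pentafluorophenyl member, at the transition state of the pentafluorophenyl member, H3-O6 and O3-H3 are about equally far along. Linking its two travelling hydrogens, at the transition state of the pentafluorophenyl member, O3-H3 and H7-C4 are about equally far along.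

Where do these saddle points sit along the path? The transition state is central in both members.

And where does the step end? The reaction energy in electronic energy between the separate, relaxed molecules of the two sides at ωB97M-V/def2-TZVP//B3LYP-D3(BJ)/def2-SVP in the gas phase for the pentafluorophenyl member, 4.5 kcal/mol, is lower than that for the 3-furyl member, 11.4 kcal/mol.

One last look, at the level used for the geometries: the barrier in electronic energy above the separated molecules at B3LYP-D3(BJ)/def2-SVP in the gas phase for the pentafluorophenyl member, 23.5 kcal/mol, is lower than that for the 3-furyl member, 26.0 kcal/mol.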